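The ring of atoms in which the bonds change is assembled from the two molecules on the left of this scheme: `CC(=O)[C:5]#[N+:7][O-:8].C[CH:3]=[S:9]>>CC(=O)[C:5]1=[N:7][O:8][C@@H:3](C)[S:9]1`. The step drawn here, read from left to right, is a 1,3-dipolar cycloaddition of a nitrile oxide to a thiocarbonyl group.

The molecule `CC(=O)[C:5]#[N+:7][O-:8]` brings three reacting atoms in a row: C5, N7 and O8. C5 is joined to N7 by a triple bond as drawn, N7 bears a formal positive charge, and O8, joined to N7 by a single bond, bears a formal negative charge. C5 carries an acetyl group, whose carbonyl carbon is bonded directly to C5 and whose methyl group stands one atom further out. O8 carries no substituent. The molecule `C[CH:3]=[S:9]` brings two reacting atoms, C3 and S9, joined by a double bond. C3 bears a methyl group and one hydrogen, and S9 bears nothing beyond C3.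

These five atoms are the whole of the reacting set, and at the saddle point they form a ring of five atoms, running C5, N7, O8, C3, S9 and back to C5. Two new bonds join the molecules. C5-S9 forms between the carbon end of the three-atom row and the sulfur of the thiocarbonyl group. O8-C3 forms between the oxygen end of that row and the thiocarbonyl carbon. The sulfur thus ends up on the carbon that bears the acetyl group, and the oxygen on the carbon that bears the methyl group. Inside the two starting molecules, C5-N7 passes from a triple bond to a double bond as drawn, and S9-C3 drops to a single bond. N7-O8 is drawn as a single bond on both sides of the scheme.

The product is `CC(=O)[C:5]1=[N:7][O:8][C@@H:3](C)[S:9]1`, a neutral molecule in which the formal charges on N7 and O8 are gone. In its ring, C5 keeps the acetyl group outside the ring and is bound to N7 and S9. C3 is bound to O8, S9, the methyl group and the hydrogen, and it is drawn as a stereocentre of one configuration. No bond of the acetyl group stands among those that change.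

Energies are electronic, at B3LYP-D3(BJ)/def2-SVP in the gas phase, counted from the complex of the two partners; how far a bond has come means the share made of its change in Wiberg bond order between the path's two ends. 6.0 kcal/mol up to the saddle point, -32.4 kcal/mol from end to end of the path. At the saddle point C5-S9 measures 2.46 Å (bond order 0.27) and O8-C3 measures 2.33 Å (bond order 0.22). 24%: so far, on the mean, the two forming bonds have come at the saddle point; over 64 steps of the class, computed alike, the median is 23%, and the middle eight tenths run from 18% to 24%: this step lies at the upper edge of that span, within a point of its end. Cut in two at their median reaction energy, -35.4 kcal/mol, these steps part so: the more downhill half has its saddle points at a median of 20%, the other half at 24%: in this class the bonds have come less far at the saddle points of the more downhill steps; this step is of the less downhill half. Three classes computed alike, in the order of their median reaction energies, each with that median and with the median of how far the bonds have come at its saddle points: this step's class, 64 steps: -35.4 kcal/mol, 23%; a 1,3-shift of boron from carbon to oxygen in an alpha-boryl ketone, 59 steps: -13.4 kcal/mol, 52%; a four-centre beta-elimination of a 2-substituted ethylsilane, 81 steps: -6.6 kcal/mol, 54%. In this step's class the bonds have come within 5 points of the class's median in eight of ten or more of the steps: so much to allow for on a next step of the class; less far the more downhill that next step is. This step's reaction energy is better taken from ωB97M-V/def2-TZVP, which on the same geometries gives -41.3 kcal/mol. At ωB97M-V/def2-TZVP the median reaction energy for this step's class would be about -45 kcal/mol in place of -35.4 kcal/mol.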